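Start with what you can read off the drawing: `C/[CH:3]=[CH:9]\[CH:4]=[O:8].C/[CH:7]=[CH:6]\c1ccco1>>C[C@H:3]1[CH:9]=[CH:4][O:8][C@@H:7](C)[C@H:6]1c1ccco1`. On the left, C3 carries a methyl group and stands in a double bond to C9. C9 is joined to C4, the carbon of the aldehyde group, and C4 holds O8 by a double bond. In the second molecule, C7 carries a methyl group, C6 carries the furan ring, and C6 and C7 are joined by a double bond.

What has to change to get from left to right? Two bonds form, C3-C6 and O8-C7. C3-C9 drops to a single bond, C9-C4 rises to a double bond, C4-O8 drops to a single bond, and C6-C7 drops to a single bond.

The step drawn here, read from left to right, is a hetero-Diels-Alder reaction of a heterodiene with an alkene.

What would you predict from the structures alone? The forecaster reasoned that the furan ring on C6 would push electron density toward C7. It reasoned that C7 would then engage the oxygen end of the heterodiene, and that C6 would pair with C3; that is the pairing drawn, but this view of the polarity is probably mistaken, since the heterodiene's electrophilic end is C3, not the oxygen. The forecaster expected O8-C7 to change before C3-C6, with the furan ring spreading out the partial charge at C6. A single stage was expected, with no intermediate on the path. The transition state should lie roughly midway along the path. The forecaster thought the height of the barrier would depend on the methyl groups at the bond-forming ends and, following the same probably mistaken view of the polarity, on an oxygen end of modest electrophilic pull.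

Now walk the path with me, and take two conventions along. Bond orders are Wiberg bond orders in the IAO basis. Throughout, energies are given in electronic energy at B3LYP-D3(BJ)/def2-SVP in the gas phase and a barrier is counted from the complex of the two partners, unless something else is named.

Where does the transition state lie? The transition state is reached at 49% of the stretch of the path in which the bonds change. Keep your eye on C3-C6 and O8-C7 there. 49% of the way along the stretch of the path in which the bonds change, the electronic energy at B3LYP-D3(BJ)/def2-SVP in the gas phase lies 30.5 kcal/mol above the complex of the two partners; C3-C6 measures 2.13 Å (bond order 0.42), O8-C7 measures 2.05 Å (0.36).

How high is the climb? The calculation gives a barrier of 33.3 kcal/mol in electronic energy above the complex of the two partners at ωB97M-V/def2-TZVP//B3LYP-D3(BJ)/def2-SVP in the gas phase. The path's own energies give a barrier of 30.5 kcal/mol in electronic energy above the complex of the two partners at B3LYP-D3(BJ)/def2-SVP in the gas phase. The blind forecast of 22.0 kcal/mol for the barrier in electronic energy above the complex of the two partners at B3LYP-D3(BJ)/def2-SVP in the gas phase came out 8.5 kcal/mol too low. On the position of the transition state, the blind forecast that the transition state would be central holds: the two forming bonds have made 41% of their change in bond order at the transition state, on average: by that measure (under 40% early, over 60% late) it is central; where it lies on the way, in per cent of the stretch, is another measure.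

And where does each forming bond reach the midpoint of its change? C3-C6 reaches half of its change at 53% of the stretch of the path in which the bonds change, and O8-C7 reaches half of its change at 56% of that stretch. As to the sequence, the blind forecast that O8-C7 would change before C3-C6 along the path stays open: the calculation does not settle it. The forecast that the path would run in one stage holds: along the path the bonds change in one stage.

Stay with C3-C6 and O8-C7 and walk on. 99% of the way along the stretch of the path in which the bonds change, the electronic energy at B3LYP-D3(BJ)/def2-SVP in the gas phase lies 1.2 kcal/mol below the complex of the two partners; C3-C6 measures 1.62 Å (bond order 0.92), O8-C7 measures 1.58 Å (0.85). The point at 99% of that stretch is not the path's end: its energy stands 15.2 kcal/mol above the minimum at the product end of the path. The step as a whole has a reaction energy that comes to -16.4 kcal/mol in electronic energy between the minima at the two ends of the path at B3LYP-D3(BJ)/def2-SVP in the gas phase.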